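The bonds at stake can be read from the step as drawn, `[cH:4]1[cH:11][cH:10][n:2][n:7][cH:8]1.C/[CH:1]=[CH:5]/C>>C[C@H:1]1[C@@H:10]2[CH:11]=[CH:4][C@@H:8]([N:7]=[N:2]2)[C@@H:5]1C`. C10-C1 and C8-C5 form; these are the two new bonds of the step. No bond is drawn as breaking outright. C1-C5, the double bond of `C/C=C/C`, drops to a single bond. In the ring of `[cH:4]1[cH:11][cH:10][n:2][n:7][cH:8]1`, N2-N7 and C4-C11 each rise to a double bond, while C10-N2, N7-C8, C11-C10 and C4-C8 each drop to a single bond.

C10 is the ring carbon bonded to N2, and C8 the ring carbon bonded to N7; the two stand opposite each other across the six-membered ring. C1 and C5 each carry a methyl group, drawn trans across their double bond. C10 bonds to C1 and C8 to C5, so a two-carbon bridge spans the ring and the product is bicyclic. C10 and C8 become bridgeheads, linked by three two-atom paths: N2-N7, C11-C4 and C1-C5.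

The step drawn here, read from left to right, is a Diels-Alder reaction of an azine with an alkene or allene.

The saddle point and the minima on both sides were optimised at B3LYP-D3(BJ)/def2-SVP. The levels PBE0-D3(BJ)/def2-SVP and ωB97M-V/def2-TZVP are single points on those geometries. How high is the barrier to closing C10-C1 and C8-C5, and how far does that number differ from one level to the next? For the energies, unless something else is named, barriers are counted from the separated molecules and given in electronic energy, in the gas phase, at B3LYP-D3(BJ)/def2-SVP.

The shifts come ahead of the barriers themselves. Taking the hybrid level on the same basis set next, from B3LYP-D3(BJ)/def2-SVP to PBE0-D3(BJ)/def2-SVP//B3LYP-D3(BJ)/def2-SVP the barrier, counted from the separated molecules, falls by 3.6 kcal/mol; both barriers are in electronic energy in the gas phase. In the calculation, from B3LYP-D3(BJ)/def2-SVP to ωB97M-V/def2-TZVP//B3LYP-D3(BJ)/def2-SVP the barrier, counted from the separated molecules, rises by 3.0 kcal/mol; both barriers are in electronic energy in the gas phase. Level by level, with the saddle point and the minima on both sides kept as optimised at B3LYP-D3(BJ)/def2-SVP, the barrier in electronic energy above the separated molecules in the gas phase comes to 24.2 kcal/mol at B3LYP-D3(BJ)/def2-SVP, 20.6 kcal/mol at PBE0-D3(BJ)/def2-SVP and 27.2 kcal/mol at ωB97M-V/def2-TZVP.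

What separates the two sides of the step, the pair of reactants and the bicyclic product, at each of these levels? The step comes with a -7.6 kcal/mol reaction energy in electronic energy between the separate, relaxed molecules of the two sides at B3LYP-D3(BJ)/def2-SVP in the gas phase. Next stands a -16.9 kcal/mol reaction energy in electronic energy between the separate, relaxed molecules of the two sides at PBE0-D3(BJ)/def2-SVP//B3LYP-D3(BJ)/def2-SVP in the gas phase. The third entry is a -12.1 kcal/mol reaction energy in electronic energy between the separate, relaxed molecules of the two sides at ωB97M-V/def2-TZVP//B3LYP-D3(BJ)/def2-SVP in the gas phase.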